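Here is the step for today, and all you have in front of you are the structures: `n1ccc(NC[CH2:6][NH:7]/C=C2/C(C(C(C)(C)C)=CC(=C2)/C=C/C(c2ccc(F)cc2)=O)=O)c2ccc(cc21)Cl.[N:1]1(C(c2ccccc2C1=O)=O)[O:5]>>c1cc(ccc1C(=O)/C=C/C1=CC(/C(=O)C(C(C)(C)C)=C1)=C\[NH:7][CH:6]CNc1ccnc2cc(ccc21)Cl)F.c1cc2C(=O)[N:1](C(=O)c2cc1)[OH:5]`. What would catch your eye? The forecaster thought that the lone pair on N7 would normally give a radical at C6 strong help. This is a hydrogen atom transfer to the phthalimide N-oxyl radical. The forecaster was given the structures, the changing bonds, the method and the questions, and no number.

So what might weaken that help? The forecaster reasoned that the lone pair was heavily spread into the conjugated acceptor on the ring. It should therefore be less available than in a simple amine, in the radical and in the polarised transition state alike. The electrophilic oxyl radical should gain something from charge transfer, though less than from an alkyl amine. And the other neighbour of C6? The forecaster judged that the methylene group bearing the quinoline amine would withdraw mildly at C6.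

What about the bonds themselves? The forecaster expected the carbon-hydrogen bond being broken to be only a little stronger than the oxygen-hydrogen bond being formed. It reasoned that the oxygen-hydrogen bond would be fairly weak for its class. The forecaster reasoned that transfers to this radical would carry an intrinsic barrier, since the radical should be well stabilised and rather unreactive. From all this the forecaster inferred a figure for the barrier.

And the geometry? The forecaster pictured a roughly central or slightly late transition state. It expected C6-H6 to be stretched from its usual length. It expected the forming H6-O5 bond to be the shorter of the two, since an oxygen-hydrogen bond should be inherently shorter than a carbon-hydrogen bond at equal bond order.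

Now to the calculation. Structures and energies were taken from the neural network potential OrbMol v2. The potential was trained to match ωB97M-V/def2-TZVPD. A small network taught on like steps at the potential's target DFT level adjusted the electronic energies and left the geometries unchanged. Before you read any energy, note that gas-phase electronic energy is meant, measured from the complex of both partners.

How high is the step? The calculation finds a barrier of 27.3 kcal/mol. The blind guess of 12.0 kcal/mol for the barrier turned out 15.3 kcal/mol too low. For the energy balance of the step, you have an 8.2 kcal/mol reaction energy, between the path's two minima, the products lying together as one complex. Only one starting arrangement and conformer of the partners was followed.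

Turn to the structures. For the bond from C6 to N7 you find N7-C6 at 1.45 Å at the start of the path, N7-C6 at 1.39 Å at the transition state and N7-C6 at 1.36 Å in the path's last minimum. At the radical's oxygen you find N1-O5 of length 1.25 Å at the reactant end of the path, N1-O5 at 1.32 Å at the transition state and N1-O5 at 1.37 Å at the path's end.

Where does H6 stand? On the carbon side, the reactant has C6-H6 of length 1.09 Å in the path's first minimum, and the saddle point has C6-H6 measuring 1.33 Å at the transition state. The forecast of 1.31 Å for C6-H6 was 0.02 Å too short. On the oxygen side, the product has an H6-O5 length of 0.99 Å in the path's last minimum, and the saddle point has H6-O5 at 1.21 Å at the transition state. The guess of 1.20 Å for H6-O5 turned out 0.01 Å too short. The electronic energies include no zero-point energy, while a hydrogen moves in this step. A hydrogen bond that is not drawn joins the former H6 to a nitrogen (two bonds from C6) at the end.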